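`CC[C:9]#[N+:2][N-:6]C.COC(=O)[C:4]#[N:1]`

An ethyl group sits on C9 and a methyl group on N6 of `CC[C:9]#[N+:2][N-:6]C`, and the drawing puts a formal positive charge on N2 and a formal negative charge on N6. In `COC(=O)[C:4]#[N:1]` a methyl ester group sits on C4, the carbon of the cyano group, with its carbonyl carbon bonded directly to C4, and N1 at the other end of the cyano group carries no substituent. None of these reacting atoms bears a hydrogen. The right side holds one molecule, `CC[c:9]1[n:2][n:6](C)[c:4](C(=O)OC)[n:1]1`. The step drawn here, read from left to right, is a 1,3-dipolar cycloaddition of a nitrile imine to a cyano group. Two bonds form. C9-N1 joins the ethyl-bearing carbon of the nitrile imine to the cyano nitrogen, and N6-C4 joins its methyl-bearing nitrogen to the cyano carbon. No pair of atoms joined on the left is parted on the right, and every atom of the two molecules reappears in the product, with no by-product drawn. C9-N2 and N1-C4 are triple bonds on the left; on the right each is a bond of the new ring. That ring has five atoms, three nitrogens and two carbons, and the molecule carries no formal charges. N1 stands between the two ring carbons, C9 and C4, and the other two ring nitrogens, N2 and N6, are the pair carried over from the nitrile imine. Energies, geometries and harmonic frequencies alike come from B3LYP-D3(BJ)/def2-SVP, gas phase; the two reaction energies told here are taken between the separate, relaxed molecules of the two sides, as the product side's energy less the reactant side's; throughout this class two molecules become one; each species counts as an ideal gas at 1 atm, 298.15 K. In electronic energy the reaction energy is -93.8 kcal/mol, in free energy -74.3 kcal/mol: this step's correction comes to +19.5 kcal/mol. +15.5 kcal/mol is the entropy term by itself: two freely moving molecules have become one, which trades translation and rotation for vibration; the remaining +4.0 kcal/mol of the correction comes from zero-point energy and thermal enthalpy. Over all 22,021 computed steps in which two molecules become one, whatever their class, none larger than 28 non-hydrogen atoms, around a median of +18.1 kcal/mol, four in five of the corrections lie from +16.1 kcal/mol to +19.7 kcal/mol; for a similar step of a class not counted here: add 18.1 kcal/mol to its electronic reaction energy; margin 2.0 kcal/mol. The margin is too narrow for some kinds of joining, though, whose correction is only about 15 kcal/mol. Among 63 counted steps of this class the median correction is +19.5 kcal/mol; +18.5 kcal/mol to +20.3 kcal/mol holds four in five; this step lies inside that range. The class's rule gives a further step's reaction energy in free energy as its electronic reaction energy plus 19.5 kcal/mol, give or take 1.0 kcal/mol (how far that range reaches from its median); the two margins come from how far the corrections scatter; the error of the level itself is in neither. Worked on this step, the rule by the count of molecules gives -75.7 kcal/mol; computed: -74.3 kcal/mol; 1.4 kcal/mol apart, inside the count's margin of 2.0 kcal/mol. With the class's median, -93.8 kcal/mol plus 19.5 kcal/mol, the estimate for this step, -74.3 kcal/mol, meets the computed value to the tenth; on this step the class's rule is the closer of the two.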